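In `COC(=O)[CH:8]=[N+:1]=[N-:3].C[C:5]#[C:6]c1ncco1>>COC(=O)[C@@H:8]1[N:1]=[N:3][C:6](c2ncco2)=[C:5]1C`, the groups beside the reacting atoms can be read off the drawing. C8 of `COC(=O)[CH:8]=[N+:1]=[N-:3]` carries one hydrogen and a methyl ester group, whose carbonyl carbon is bonded directly to C8, and it stands at one end of the chain C8, N1, N3. N1 bears the formal positive charge of that chain and N3 the formal negative charge. In `C[C:5]#[C:6]c1ncco1`, the two carbons of the triple bond carry different groups: C5 has a methyl group, and C6 has an oxazole ring, attached through the ring carbon that lies between the ring oxygen and the ring nitrogen. As drawn, from left to right, this step is a 1,3-dipolar cycloaddition of a diazo compound to an alkyne.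

The two ends of the chain are the atoms that bond to the alkyne carbons. C8 bonds to C5, the carbon with the methyl group, and N3 bonds to C6, the carbon with the oxazole ring; C8-C5 and N3-C6 are the two new bonds. C8-N1, drawn double in the diazo compound, drops to a single bond, and C5-C6, drawn triple in the alkyne, drops to a double bond. The product `COC(=O)[C@@H:8]1[N:1]=[N:3][C:6](c2ncco2)=[C:5]1C` has a new five-membered ring made up of C8, N1, N3, C6 and C5, and it carries no formal charges. C8 is now a stereocentre, bonded to four different groups: its hydrogen, the ester group, N1 and C5.

Electronic energies in the gas phase, barriers from the complex of the two partners; both levels on geometries from B3LYP-D3(BJ)/def2-SVP. -1.7 kcal/mol: by so much this step's barrier moves from M06-2X/def2-TZVP, 29.2 kcal/mol, to ωB97M-V/def2-TZVP, 27.5 kcal/mol. In its class 54 steps are computed alike, median move -1.5 kcal/mol; eight of ten are found in the span from -2.1 kcal/mol to -1.1 kcal/mol: this step lies inside that span. The barrier at ωB97M-V/def2-TZVP of a next step computed alike is estimated by its barrier at M06-2X/def2-TZVP with the class's median added, give or take 0.6 kcal/mol: no fewer than eight of ten counted steps lay within the allowance. If nothing is added, this step's barrier at M06-2X/def2-TZVP is 1.7 kcal/mol off the one at ωB97M-V/def2-TZVP; the sum with the median, 27.7 kcal/mol, is 0.2 kcal/mol off, within the allowance. This step belongs to the 54 steps counted.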